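`O=[C:4]1[CH2:2][C:1](c2cc(F)cc(F)c2)=[C:9](C(F)(F)F)[CH2:8][O:7]1`

C2-C4 and C8-O7 break, and that is the whole list of what gets cut; nothing new forms between atoms that start out unbonded. The rest is bookkeeping on bonds that are already there: C2-C1 rises to a double bond, C9-C8 rises to a double bond, O7-C4 rises to a double bond, and C1-C9 drops to a single bond.

Starting molecule, with labels: `O=[C:4]1[CH2:2][C:1](c2cc(F)cc(F)c2)=[C:9](C(F)(F)F)[CH2:8][O:7]1`. It is a six-membered ring of five carbons and one oxygen, a cyclic ester with one double bond inside the ring. Walking round it: C4 is the carbonyl carbon and carries its own oxygen outside the ring. C4 is bonded to the ring oxygen O7 and to the methylene carbon C2. Then C2 is bonded to C1, C1 is double-bonded to C9, C9 is bonded to the methylene carbon C8, and C8 closes the ring at O7. Cutting at the two marked places splits the ring into a two-atom piece, C4 and O7, and a four-carbon piece, C2, C1, C9 and C8.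

Groups: C1 carries a phenyl ring with a fluorine at both meta positions, and C9 carries the trifluoromethyl group. C2 and C8 carry two hydrogens each and nothing else, and these hydrogens stay where they are.

Products: C4 leaves with O7 and its carbonyl oxygen as carbon dioxide, `O=C=O`. The four-carbon piece is the diene `[CH2:2]=[C:1]([C:9](=[CH2:8])C(F)(F)F)c1cc(F)cc(F)c1`. In it, C2 and C8 are the two methylene ends, and C1 and C9 are the two inner carbons. The difluorophenyl ring stays on C1 and the trifluoromethyl group stays on C9, so the two groups end up on neighbouring inner carbons of the diene.

For this reaction's class there is a card, counted over 38 reactions that we computed ourselves; as drawn, each is a retro-hetero-Diels-Alder loss of carbon dioxide from a 3,6-dihydro-2-pyranone to a diene, and each has a path that joins its two ends; all of them start from a 3,6-dihydro-2-pyranone with groups at positions 4 and 5, and have an aryl or hetaryl group as their varied group. At ωB97M-V/def2-TZVP//B3LYP-D3(BJ)/def2-SVP in the gas phase, all energies are electronic; a barrier counts from the minimum at the reactant end of the path. Eight of ten barriers of the card lie between 43.0 kcal/mol and 48.5 kcal/mol; the median is 44.5 kcal/mol. With each member left out in turn, the median of the others misses its barrier by 1.7 kcal/mol on the mean and comes within two kcal/mol for 71% of them. For this reaction the estimate, the median of the other members, is 44.6 kcal/mol. The calculation gives a barrier of 43.9 kcal/mol. This barrier lies inside the span in which eight of ten of the card's barriers lie. At 0.7 kcal/mol too high, the estimate's miss is smaller than the card's mean error of 1.7 kcal/mol. At the saddle point, C2-C4 measures 1.70 Å to 1.78 Å in eight of ten of the card's reactions, 1.75 Å by the card's estimate and 1.77 Å in the calculation; C8-O7 measures 2.17 Å to 2.25 Å in eight of ten of the card's reactions, 2.22 Å by the card's estimate and 2.18 Å in the calculation. The saddle point is central, judged by how far the bond changes have come.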